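The reactant `CCC[CH:7](CCC)[S:3][S@@:6](C)=[O:5]` is a thiosulfinate in which C7 carries two propyl chains, the hydrogen H7 and the sulfur S3. S3 is bonded to S6, and S6 bears a methyl group and the oxygen O5. The step as drawn is `CCC[CH:7](CCC)[S:3][S@@:6](C)=[O:5]>>CCC[C:7](CCC)=[S:3].C[S:6][OH:5]`. As drawn, from left to right, this step is a syn elimination of a thiosulfinate over five centres, giving a thiocarbonyl compound and a sulfenic acid. The bonds H7-C7 and S3-S6 break and H7-O5 forms; C7-S3 rises to a double bond and S6-O5 drops to a single bond. At the transition state the reacting atoms C7, H7, O5, S6 and S3 form a ring of five atoms.

From the structures alone, the forecaster reasoned that the sulfur-sulfur bond would be weak and would break easily. It reasoned that the polarized oxygen O5 would be a good acceptor of hydrogen. The cost of breaking the carbon-hydrogen bond and the weak pi bond of the product should stand against these advantages. The forecaster concluded that the fragile sulfur-sulfur bond should pull the barrier down. For the overall balance, the forecaster expected the new oxygen-hydrogen bond and the lost sulfur-sulfur bond to roughly offset the lost carbon-hydrogen bond and the new pi bond. It expected the thiocarbonyl product to be relatively high in energy and the step to be uphill.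

The level is ωB97M-V/def2-TZVP//B3LYP-D3(BJ)/def2-SVP in the gas phase, the energies are given in electronic energy and a barrier is counted from the reactant at its lowest located minimum, unless something else is named. The calculation assigns the saddle point a 30.7 kcal/mol barrier at ωB97M-V/def2-TZVP//B3LYP-D3(BJ)/def2-SVP in the gas phase, in electronic energy, above the reactant at its lowest located minimum. The blind forecast of 29.0 kcal/mol for the barrier in electronic energy above the reactant at its lowest located minimum at ωB97M-V/def2-TZVP//B3LYP-D3(BJ)/def2-SVP in the gas phase lies 1.7 kcal/mol under the calculated value and counts as a hit.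

The same saddle point carries other numbers when the kind of energy changes. Zero-point energy brings a 26.8 kcal/mol barrier at ωB97M-V/def2-TZVP//B3LYP-D3(BJ)/def2-SVP in the gas phase, in electronic energy with zero-point energy, above the reactant at its lowest located minimum. The enthalpy of activation is the difference in enthalpy between the saddle point and the reactant, the quantity that takes in the vibrational, rotational and translational heat content at the chosen temperature. For this step the figure is a 26.7 kcal/mol barrier at ωB97M-V/def2-TZVP//B3LYP-D3(BJ)/def2-SVP in the gas phase, in enthalpy, above the reactant at its lowest located minimum. Next comes a 27.0 kcal/mol barrier at ωB97M-V/def2-TZVP//B3LYP-D3(BJ)/def2-SVP in the gas phase, in free energy (harmonic, 1 atm), above the reactant at its lowest located minimum. The treatment of the low modes brings a 26.9 kcal/mol barrier at ωB97M-V/def2-TZVP//B3LYP-D3(BJ)/def2-SVP in the gas phase, in free energy (low modes after Grimme, 1 atm), above the reactant at its lowest located minimum. The standard state is the last choice of this kind, and it brings a 27.0 kcal/mol barrier at ωB97M-V/def2-TZVP//B3LYP-D3(BJ)/def2-SVP in the gas phase, in free energy (harmonic, 1 M), above the reactant at its lowest located minimum. With both choices made, the value is a 26.9 kcal/mol barrier at ωB97M-V/def2-TZVP//B3LYP-D3(BJ)/def2-SVP in the gas phase, in free energy (low modes after Grimme, 1 M), above the reactant at its lowest located minimum. At B3LYP-D3(BJ)/def2-SVP in the gas phase, free energy (harmonic, 1 atm) in place of electronic energy lowers the barrier, counted from the reactant at its lowest located minimum, by 3.7 kcal/mol.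

Turning to the level of theory, level after level on the same structures (the saddle point and the minima on both sides, from B3LYP-D3(BJ)/def2-SVP), the barrier in electronic energy above the reactant at its lowest located minimum in the gas phase reads 17.4 kcal/mol at B3LYP-D3(BJ)/def2-SVP, 26.7 kcal/mol at B3LYP-D3(BJ)/def2-TZVP, 22.3 kcal/mol at M06-2X/6-311+G(d,p), 30.3 kcal/mol at ωB97X-D/def2-TZVP and 30.7 kcal/mol at ωB97M-V/def2-TZVP. Three comparisons with the level of the geometry complete this part of the account. The first stays with one functional: with B3LYP-D3(BJ)/def2-SVP as the reference, B3LYP-D3(BJ)/def2-TZVP//B3LYP-D3(BJ)/def2-SVP gives a barrier, counted from the reactant at its lowest located minimum, that is 9.3 kcal/mol higher, in electronic energy in the gas phase. The second changes the functional and the basis set: with B3LYP-D3(BJ)/def2-SVP as the reference, M06-2X/6-311+G(d,p)//B3LYP-D3(BJ)/def2-SVP gives a barrier, counted from the reactant at its lowest located minimum, that is 4.9 kcal/mol higher, in electronic energy in the gas phase. The third does so again: with B3LYP-D3(BJ)/def2-SVP as the reference, ωB97X-D/def2-TZVP//B3LYP-D3(BJ)/def2-SVP gives a barrier, counted from the reactant at its lowest located minimum, that is 12.9 kcal/mol higher, in electronic energy in the gas phase.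

The step leads to the thiocarbonyl compound and the sulfenic acid. The path has a reaction energy of 10.7 kcal/mol at ωB97M-V/def2-TZVP//B3LYP-D3(BJ)/def2-SVP in the gas phase, in electronic energy, between the minima at the two ends of the path. The geometry's own level gives a reaction energy of 2.5 kcal/mol at B3LYP-D3(BJ)/def2-SVP in the gas phase, in electronic energy, between the minima at the two ends of the path. The calculation also yields a reaction energy of 18.3 kcal/mol at ωB97M-V/def2-TZVP//B3LYP-D3(BJ)/def2-SVP in the gas phase, in electronic energy, between the separate, relaxed molecules of the two sides. The blind forecast of 5.0 kcal/mol for the reaction energy in electronic energy between the separate, relaxed molecules of the two sides at ωB97M-V/def2-TZVP//B3LYP-D3(BJ)/def2-SVP in the gas phase lies 13.3 kcal/mol under the calculated value.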